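`COC(=O)C[N+:4](=[CH2:3])[O-:2].COC[C:5]#[N:6]>>COC[C:5]1=[N:6][CH2:3][N:4](CC(=O)OC)[O:2]1`

`COC(=O)C[N+:4](=[CH2:3])[O-:2].c1coc([C:5]#[N:6])n1>>COC(=O)C[N:4]1[CH2:3][N:6]=[C:5](c2ncco2)[O:2]1`

Taken from left to right as drawn, the one reaction is a 1,3-dipolar cycloaddition of a nitrone to a cyano group and so is the other.

One swap separates the two drawings: the group on C5. The methoxymethyl member has a methoxymethyl group there, and the oxazol-2-yl member has an oxazol-2-yl ring.

Left-hand side, each member: two separate molecules. One is the same nitrone in both. C3 is a methylene end double-bonded to N4, N4 has a positive formal charge and carries a methylene with the ester group, and O2 has a negative formal charge. The other molecule holds the cyano group, C5 triple-bonded to N6.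

Right-hand side, each member: one molecule with a five-membered ring. The ring runs O2, N4, C3, N6, C5 and back to O2.

Bond changes, the same for both members: C3-N6 and O2-C5 are new. C3-N4 drops to a single bond. N6-C5, triple on the left, is a double bond on the right. No drawn connection between two atoms is lost, and the formal charges on N4 and O2 are gone.

Place of the varied group: on the left it sits on C5 as the cyano carbon, on the right on C5 as a ring carbon. That puts it directly on an atom whose bonds change, on both sides. The methoxymethyl member attaches through a methylene carbon bearing the ether oxygen. The oxazol-2-yl member attaches through the ring carbon between the ring oxygen and the ring nitrogen.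

The reaction energies compared are electronic ones, from the single level B3LYP-D3(BJ)/def2-SVP; right-hand side less left-hand side, taken between the separate, relaxed molecules of the two sides: that is either member's reaction energy; two reaction energies within 1.0 kcal/mol of each other are too close to call; otherwise the more negative one is named as the lower; the four numbers rest on the structures optimised in the gas phase.

In the gas phase, -32.0 kcal/mol is computed as the reaction energy of the methoxymethyl member, -32.3 kcal/mol as that of the oxazol-2-yl member: a difference of 0.3 kcal/mol, too close to call.

In a conductor-like polarizable continuum model of acetonitrile the methoxymethyl member shows a reaction energy of -24.5 kcal/mol, the oxazol-2-yl member one of -27.7 kcal/mol, so that the oxazol-2-yl member lies 3.2 kcal/mol lower.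

On paper, the oxazol-2-yl member's reaction forwards and the methoxymethyl member's backwards add up to an exchange, whose energy is the oxazol-2-yl member's reaction energy less the methoxymethyl member's.

The shifts from the gas phase to the conductor-like model of acetonitrile are +7.5 kcal/mol (the methoxymethyl member) and +4.6 kcal/mol (the oxazol-2-yl member); the difference between the two changes by 2.9 kcal/mol, from -0.3 kcal/mol to -3.2 kcal/mol.

Within the class (48 counted pairs from 43 reactions), 0.7 kcal/mol is the median size of a difference's change, 5.1 kcal/mol that of a reaction energy's shift; in eight pairs out of ten the change is 2.6 kcal/mol or less; a lower member is named in the gas phase in 27 pairs; in the conductor-like model of acetonitrile that member stays lower in 25, gives way in 2, and the call is too close in none; this pair was itself counted.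

If the pair is a new one of this class, estimate the difference in the conductor-like model of acetonitrile by the one in the gas phase; eight times out of ten the two lie within 2.6 kcal/mol; in 25 of the 27 ranked pairs the lower member stays the same; one reaction energy alone shifts by 5.1 kcal/mol in the median, at least double the 0.7 kcal/mol of a difference; the 2.6 kcal/mol reflects how the differences scatter, not how accurate the continuum model is.

Carried over unchanged, this pair's difference would be off by 2.9 kcal/mol, outside the 2.6 kcal/mol allowed; no ranking can be given in the gas phase; in the conductor-like model of acetonitrile the oxazol-2-yl member is the lower.

How often such an estimate holds was counted on some computed cases of the class; for further cases it may hold less often.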